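Start with the groups in `C/[N:3]=[CH:9]/[CH-:4][N+:2]#[C:8]c1cccnc1>>C[n:3]1[cH:9][cH:4][n:2][c:8]1-c1cccnc1`: a methyl group sits on N3, and a pyridine ring sits on C8, joined through the ring carbon two bonds away from the ring nitrogen. The step drawn here, read from left to right, is a ring closure of a C-imidoyl nitrile ylide to an imidazole. The reactant is an open chain that runs from the methyl group through N3, C9, C4 and N2 to C8. N3 carries a double bond to C9, and C9 bears one hydrogen. C4 bears one hydrogen and the formal minus charge, and a single bond joins it to N2. N2 has the formal plus charge and a triple bond to C8. The two chain ends, N3 and C8, are the atoms that meet. C8-N3 forms. C9-N3 drops to a single bond, C4-C9 rises to a double bond, and C8-N2 goes from a triple to a double bond. The formal charges on C4 and N2 are gone, and the product is neutral. What is new in it is the five-membered imidazole ring, where N3 now bears the methyl group and two ring bonds, and C8 bears the pyridine ring and ring bonds to N2 and N3.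

In this class one molecule passes through the saddle point; level, geometries and harmonic frequencies: B3LYP-D3(BJ)/def2-SVP; an ideal gas, 298.15 K, 1 atm; barriers count from the reactant at its lowest located minimum. From electronic to Gibbs free energy a barrier adds three changes: zero-point energy, thermal enthalpy, and entropy times minus the temperature. This step's barrier goes from 1.2 kcal/mol in electronic energy to 1.8 kcal/mol in free energy: by +0.6 kcal/mol. Taken alone the entropy term amounts to +1.3 kcal/mol; with one molecule, translation is kept and rotation nearly so, and what changes is vibration. The class is counted over 77 steps: their median correction is +0.6 kcal/mol, and four in five of them fall between +0.1 kcal/mol and +1.2 kcal/mol; the step told here lies inside that range. On a further step of the class add 0.6 kcal/mol to the electronic barrier and keep a margin of 0.6 kcal/mol: that held in at least four of five counted steps. 1.2 kcal/mol plus 0.6 kcal/mol makes 1.8 kcal/mol; computed: 1.8 kcal/mol; the gap, 0.0 kcal/mol, lies inside the margin.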